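Exam question: follow the step `[CH:3]#[N+:8][NH-:1].FC(F)(F)c1ccc(C[C:7]#[CH:9])cc1>>FC(F)(F)c1ccc(C[c:7]2[nH:1][n:8][cH:3][cH:9]2)cc1` along its path, from the reactant end to the product end.

Answer. Start with the groups on the reacting atoms. In `[CH:3]#[N+:8][NH-:1]` the atoms run in a chain C3, N8, N1. C3 carries a hydrogen and is joined to N8 by a triple bond. N8 bears the formal positive charge and is joined to N1 by a single bond. N1 carries a hydrogen and the formal negative charge. The other reactant, `[CH:9]#[C:7]Cc1ccc(C(F)(F)F)cc1`, has a triple bond between C7 and C9. C9 is the terminal carbon and carries a hydrogen. C7 carries a methylene group, and this group links the triple bond to a benzene ring with a trifluoromethyl group in the para position.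

Comparing the two sides as drawn, C3-C9 forms and N1-C7 forms. The two ends of the chain are thereby joined to the two carbons of the triple bond. The product carries a five-membered ring. In that ring N1 stands between C7 and N8, and C3 stands between N8 and C9. C7 still holds the methylene group, N1 still holds its hydrogen, and C3 and C9 still hold theirs. The benzene ring and the trifluoromethyl group are drawn alike on both sides.

The step drawn here, read from left to right, is a 1,3-dipolar cycloaddition of a nitrile imine to an alkyne.

For the numbers that come now, here the level is B3LYP-D3(BJ)/def2-SVP in the gas phase, energies are told in electronic energy and a barrier is measured from the complex of the two partners, save where something else is named. Throughout, the bond orders are of Wiberg's kind, in the IAO basis. The path runs in one stage.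

Take the pairs C3 with C9 and N1 with C7: once 3% of the stretch of the path in which the bonds change lies behind, the electronic energy at B3LYP-D3(BJ)/def2-SVP in the gas phase has come to 7.4 kcal/mol above the complex of the two partners; C3-C9 measures 2.57 Å (bond order 0.08), N1-C7 measures 2.64 Å (0.07).

Where does the transition state lie? The transition state lies at 21% of the stretch of the path in which the bonds change.

How high is the barrier there? The calculation gives a barrier that comes to 10.6 kcal/mol above the complex of the two partners, in electronic energy at B3LYP-D3(BJ)/def2-SVP in the gas phase. Beside it stands a barrier that comes to 12.4 kcal/mol above the complex of the two partners, in electronic energy at ωB97M-V/def2-TZVP//B3LYP-D3(BJ)/def2-SVP in the gas phase.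

How far have the forming bonds changed at that point? At the transition state the two forming bonds stand, on average, at 16% of their change in bond order; under 40% counts as early and over 60% as late, so it is early; the per cent of the stretch measures something else, the place on the way.

Turning to C3-C9 and N1-C7 again, once 51% of the stretch of the path in which the bonds change lies behind, the electronic energy at B3LYP-D3(BJ)/def2-SVP in the gas phase has come to 10.7 kcal/mol below the complex of the two partners; C3-C9 measures 1.85 Å (bond order 0.78), N1-C7 measures 2.15 Å (0.57).

At 51% of that stretch the path is not yet at its end: the energy there lies 93.9 kcal/mol above the minimum at the product end of the path. The step has a reaction energy of -104.6 kcal/mol between the minima at the two ends of the path, in electronic energy at B3LYP-D3(BJ)/def2-SVP in the gas phase.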